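`CN(C)c1cccc(-n2cnc3c2ncn[c:1]3[Br:4])c1.[Cu:3]<-1([N:2]2C(CCC2)=O)<-[n]2ccccc2-c2[n]1cccc2`

The organic partner is a bromopurine. Br4 is bonded to ring carbon C1, which belongs to the pyrimidine ring and stands between a ring nitrogen and a fusion carbon of the purine. The imidazole ring carries a phenyl group on one of its nitrogens, and that phenyl group has a dimethylamino group at its meta position. The other partner is a copper complex built around Cu3, and the step reads `CN(C)c1cccc(-n2cnc3c2ncn[c:1]3[Br:4])c1.[Cu:3]<-1([N:2]2C(CCC2)=O)<-[n]2ccccc2-c2[n]1cccc2>>[Cu:3]<-1([Br:4])([c:1]2ncnc3n(cnc23)-c2cc(ccc2)N(C)C)(<-[n]2c(cccc2)-c2cccc[n]12)[N:2]1CCCC1=O`.

The origin of both geometries and energies is a neural network potential named OrbMol v2.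

Now to the metal. The ligands on Cu3 at the start include bipyridine and a deprotonated pyrrolidinone. The pyridine rings of the first ligand are joined by a carbon-carbon bond, and each reaches Cu3 through its nitrogen. N2 is the ring nitrogen of the second ligand, a lactam, and it is bonded to Cu3 and to the carbonyl carbon. In the drawing an arrow marks a bond for which the ligand gives both electrons. The drawing gives that mark to the pyridine nitrogens, while N2 has an ordinary bond to Cu3. At the finish, Cu3 carries C1, Br4, N2 and the pyridine nitrogens, and the purine is attached to the metal through C1.

As drawn, Cu3-C1 and Cu3-Br4 form while C1-Br4 breaks. The step is the cleavage of an aryl-halogen bond at a neutral copper complex, an oxidative addition.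

The drawing leaves some matters open. Do the drawn molecules stand as separate partners at the outset? The two drawn molecules make up a single complex at the start. And does the purine already sit on the metal within that complex? At the start the aryl halide lies beside the complex and is not bound to Cu3, so the barrier holds its whole approach. Which spin state do the structures carry? All three points were computed with paired spins, as a singlet.

How far apart do C1 and Br4 move along the step? C1-Br4 reads 2.31 Å at the top, against 1.89 Å at the outset and 2.89 Å at the finish. What becomes of the new contacts to the metal? Cu3-C1 passes from 1.97 Å at the top to 1.88 Å at the finish. Cu3-Br4 moves from 2.35 Å at the top to 2.32 Å at the finish. How does the geometry at Cu3 change? At the top the angle C1-Cu3-Br4 is 64°, at the finish 86°. At the top the angle N2-Cu3-C1 is 96°, at the finish 85°. And the lactam nitrogen? Cu3-N2 is 1.97 Å at the top and 1.90 Å at the finish.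

OrbMol v2 aims to copy ωB97M-V/def2-TZVPD, and a small network trained at that level on similar steps corrected its electronic energies.

The electronic energies hold no zero-point energy.

The measure is gas-phase electronic energy, from the first minimum.

On that scale the step has a 30.3 kcal/mol barrier.

The start is one located arrangement of the partners, in one conformer, which need not be the lowest.

The step ends 25.8 kcal/mol above its start. The profile also holds an activation barrier of 4.5 kcal/mol for the way back.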